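Notes to self on this pair. Start with what is drawn in `Fc1ccccc1[C:1]([CH:10]=[C:9]=[O:8])=[O:3]`: C1 carries the ortho-fluorophenyl group and the acyl oxygen O3, and its third neighbour is C10, a carbon with one hydrogen. C10 is double-bonded to the ketene carbon C9, and C9 ends in O8. The other molecule is the alkyne `C[C:5]#[CH:7]`. C5 bears the methyl group and C7 bears a hydrogen, with the triple bond between them.

O3 and C9 are the two atoms that take up new bonds, and the alkyne can meet them in two orientations. On the substituted carbon at ketene carbon path, `Fc1ccccc1[C:1]([CH:10]=[C:9]=[O:8])=[O:3].C[C:5]#[CH:7]>>C[c:5]1[c:9](=[O:8])[cH:10][c:1](-c2ccccc2F)[o:3][cH:7]1`, O3-C7 forms and C9-C5 forms, giving `Cc1coc(-c2ccccc2F)cc1=O`. On the substituted carbon at acyl oxygen path, `Fc1ccccc1[C:1]([CH:10]=[C:9]=[O:8])=[O:3].C[C:5]#[CH:7]>>C[c:5]1[o:3][c:1](-c2ccccc2F)[cH:10][c:9](=[O:8])[cH:7]1`, O3-C5 forms and C9-C7 forms, giving `C[c:5]1[cH:7][c:9](=[O:8])[cH:10][c:1](-c2ccccc2F)[o:3]1`. Each product holds a six-membered ring. So C5, the carbon with the methyl group, ends up on C9 in one product and on O3 in the other.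

From the structures alone, what would one guess? The forecaster reasoned that O3 would be the nucleophilic end of the fluorophenyl molecule and that C9 would be strongly electrophilic. The forecaster expected that C7 would be the more electron-rich end of the alkyne and that any positive charge would sit best on C5 beside the methyl group. The forecaster reasoned that pairing C9 with C7 and O3 with C5 would suit both ends. It reasoned that the opposite pairing would leave positive charge on the terminal carbon. The forecaster expected that the substituted carbon at acyl oxygen path would have the lower barrier. The forecaster reasoned that a single methyl group would polarize the alkyne only moderately, and it judged that the gap between the two barriers should stay moderate for that reason.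

The level is ωB97M-V/def2-TZVP//B3LYP-D3(BJ)/def2-SVP in the gas phase and the energies are given in electronic energy, unless something else is named; a barrier is counted from the separated molecules. On the order of the two barriers, the blind forecast that the substituted carbon at acyl oxygen path would have the lower barrier holds: the barrier in electronic energy above the separated molecules at ωB97M-V/def2-TZVP//B3LYP-D3(BJ)/def2-SVP in the gas phase on the substituted carbon at acyl oxygen path, 20.6 kcal/mol, is lower than that on the substituted carbon at ketene carbon path, 25.3 kcal/mol. The blind forecast of 4.0 kcal/mol for the gap by which the substituted carbon at acyl oxygen path would lie below the other, both barriers taken in electronic energy above the separated molecules at ωB97M-V/def2-TZVP//B3LYP-D3(BJ)/def2-SVP in the gas phase, came out 0.7 kcal/mol too small, which counts as a hit.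

For the notes, the standing of the two paths: the substituted carbon at acyl oxygen path is favoured over the substituted carbon at ketene carbon path, of the paths computed; in numbers, the barrier in electronic energy above the separated molecules at ωB97M-V/def2-TZVP//B3LYP-D3(BJ)/def2-SVP in the gas phase of the substituted carbon at acyl oxygen path lies 4.7 kcal/mol below that of the substituted carbon at ketene carbon path.

Next question: how do the two products compare with each other? The reaction energy in electronic energy between the separate, relaxed molecules of the two sides at ωB97M-V/def2-TZVP//B3LYP-D3(BJ)/def2-SVP in the gas phase on the substituted carbon at ketene carbon path, -54.8 kcal/mol, is higher than that on the substituted carbon at acyl oxygen path, -56.6 kcal/mol.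

Now to the saddle points, where the same four atoms O3, C9, C5 and C7 are involved in a different pairing. By bond order is meant the Wiberg bond order in the IAO basis, by charge the IAO charge, at B3LYP-D3(BJ)/def2-SVP. The transition state is early in both paths. The two paths are about the same in the mean share of their change in bond order that the two forming bonds have made and the charge on C9, all at the transition state.

What differs between the two saddle points is the thing to pin down. Item one: the synchronicity at the transition state of the substituted carbon at acyl oxygen path, 0.47, is smaller than that at the transition state of the substituted carbon at ketene carbon path, 0.72. Taking the two forming bonds of the acyl oxygen path by name, at the transition state of the substituted carbon at acyl oxygen path, O3-C5 is less advanced than C9-C7.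

Item two is charge, starting at the acyl oxygen: the charge on O3 at the transition state of the substituted carbon at ketene carbon path, -0.45 e, is more positive than that at the transition state of the substituted carbon at acyl oxygen path, -0.48 e. The two alkyne carbons come next, with a charge of -0.06 e on C7 at the transition state of the substituted carbon at ketene carbon path beside a charge of -0.07 e on C5. The other path has a charge of 0.15 e on C5 at the transition state of the substituted carbon at acyl oxygen path and a charge of -0.26 e on C7.

Back to the barriers for a closing entry, the barrier in electronic energy above the separated molecules at B3LYP-D3(BJ)/def2-SVP in the gas phase on the substituted carbon at ketene carbon path, 17.2 kcal/mol, is higher than that on the substituted carbon at acyl oxygen path, 13.1 kcal/mol.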